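`[CH:8]#[N+:7][S-:3].CC(C)[C:6]1=[CH:5]CCC1`

We start at the board with the reacting atoms as drawn. In the first partner, C8 carries one hydrogen and a triple bond to N7. N7 bears the formal plus and is joined to S3, which bears the formal minus. The second partner is a five-membered ring holding one double bond. That double bond joins C6, which carries the isopropyl group, to C5, which carries one hydrogen. We write the step out: `[CH:8]#[N+:7][S-:3].CC(C)[C:6]1=[CH:5]CCC1>>CC(C)[C@@:6]12CCC[C@@H:5]1[S:3][N:7]=[CH:8]2`. Two bonds form, C8-C6 and S3-C5. C8-N7 drops to a double bond, and C6-C5 drops to a single bond. The product holds two five-membered rings that share one bond.

The step drawn here, read from left to right, is a 1,3-dipolar cycloaddition of a nitrile sulfide to an alkene.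

The forecaster reasoned that a high-energy dipole with a long, polarizable sulfur should react through an early transition state. It thought the quaternary centre at C6 and the cis ring fusion should raise the barrier. It reasoned that the pairing of the trisubstituted alkene with the electrophilic dipole carbon should give part of that back. The forecaster reasoned that two pi bonds should be traded for two sigma bonds and that the high-energy dipole should be consumed. It expected the weak carbon-sulfur bond and the new quaternary centre to temper the energy released.

Now we go to the calculation, where the level is ωB97M-V/def2-TZVP//B3LYP-D3(BJ)/def2-SVP in the gas phase and the energies are given in electronic energy, unless something else is named; a barrier is counted from the separated molecules. The calculation finds a barrier of 9.1 kcal/mol in electronic energy above the separated molecules at ωB97M-V/def2-TZVP//B3LYP-D3(BJ)/def2-SVP in the gas phase. The blind forecast of 13.0 kcal/mol for the barrier in electronic energy above the separated molecules at ωB97M-V/def2-TZVP//B3LYP-D3(BJ)/def2-SVP in the gas phase lies 3.9 kcal/mol over the calculated value.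

We take the kinds of energy one at a time. Zero-point energy comes in now, and we have a barrier of 10.4 kcal/mol in electronic energy with zero-point energy above the separated molecules at ωB97M-V/def2-TZVP//B3LYP-D3(BJ)/def2-SVP in the gas phase. The enthalpy of activation is the heat taken up in going from the reactants to the saddle point at constant pressure, with the zero-point and thermal terms included. On our board that reads as a barrier of 9.5 kcal/mol in enthalpy above the separated molecules at ωB97M-V/def2-TZVP//B3LYP-D3(BJ)/def2-SVP in the gas phase. Free energy comes next, and there we write a barrier of 21.9 kcal/mol in free energy (harmonic, 1 atm) above the separated molecules at ωB97M-V/def2-TZVP//B3LYP-D3(BJ)/def2-SVP in the gas phase. Turning to the low modes, we have a barrier of 22.1 kcal/mol in free energy (low modes after Grimme, 1 atm) above the separated molecules at ωB97M-V/def2-TZVP//B3LYP-D3(BJ)/def2-SVP in the gas phase. Moving the standard state, we arrive at a barrier of 20.2 kcal/mol in free energy (low modes after Grimme, 1 M) above the separated molecules at ωB97M-V/def2-TZVP//B3LYP-D3(BJ)/def2-SVP in the gas phase.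

Every count so far starts at the separated molecules. The other zero is the complex of the two partners, the minimum at the reactant end of the path. The same saddle point, seen from there, shows a barrier of 13.3 kcal/mol in electronic energy above the complex of the two partners at ωB97M-V/def2-TZVP//B3LYP-D3(BJ)/def2-SVP in the gas phase. In free energy we note a barrier of 15.9 kcal/mol in free energy (low modes after Grimme, 1 M) above the complex of the two partners at ωB97M-V/def2-TZVP//B3LYP-D3(BJ)/def2-SVP in the gas phase. How far apart do the two zeros lie? Counted from the complex of the two partners the barrier in electronic energy at B3LYP-D3(BJ)/def2-SVP in the gas phase is 5.9 kcal/mol higher than counted from the separated molecules. One caution: in a basis of this size each partner borrows the other's basis functions once the two are close, which lowers the complex and the transition state by a few kcal/mol against the separated molecules (basis-set superposition).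

Now we look at where the step leads. We note a -40.9 kcal/mol reaction energy in electronic energy between the minima at the two ends of the path at B3LYP-D3(BJ)/def2-SVP in the gas phase. The path carries a -49.6 kcal/mol reaction energy in electronic energy between the minima at the two ends of the path at ωB97M-V/def2-TZVP//B3LYP-D3(BJ)/def2-SVP in the gas phase. The two sides show a -54.5 kcal/mol reaction energy in electronic energy between the separate, relaxed molecules of the two sides at ωB97M-V/def2-TZVP//B3LYP-D3(BJ)/def2-SVP in the gas phase. The blind forecast of -40.0 kcal/mol for the reaction energy in electronic energy between the separate, relaxed molecules of the two sides at ωB97M-V/def2-TZVP//B3LYP-D3(BJ)/def2-SVP in the gas phase lies 14.5 kcal/mol over the calculated value.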